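Question: follow the reaction `Clc1cccc([N:8]=[N+:1]=[N-:4])c1.CO/[CH:5]=[CH:2]/[N+](=O)[O-]>>CO[C@@H:5]1[N:8](c2cccc(Cl)c2)[N:1]=[N:4][C@H:2]1[N+](=O)[O-]` along its path from the two reactants to the ring.

Answer: the azide is a chain of three nitrogens, N8, N1 and N4. N8 carries the aryl ring with its chlorine, N1 bears a formal positive charge, and N4, the open end of the chain, bears a formal negative charge. The alkene has two carbons, C5 and C2, joined by a double bond, and each of them bears one hydrogen. C5 carries the methoxy group through its oxygen, and C2 carries the nitro group through its nitrogen.

Two new bonds form: N8-C5 and N4-C2. N8, the nitrogen with the aryl ring, thus comes to stand next to the carbon with the methoxy group, and N4 next to the carbon with the nitro group. C5-C2 drops to a single bond, and so does N8-N1. Nothing is drawn as breaking, and every atom of both reactants stands in the drawn product. That product has a five-membered ring. Read round, it runs N8, N1, N4, C2, C5 and back to N8. As drawn, C5 and C2 are both stereocentres.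

The step drawn here, read from left to right, is a 1,3-dipolar cycloaddition of an azide to an alkene.

What the drawings leave open is the energy along the path and the place of the transition state. Unless the sentence names something else, read every energy as electronic energy at B3LYP-D3(BJ)/def2-SVP in the gas phase and every barrier as measured from the complex of the two partners. The bond orders are of Wiberg's kind, in the IAO basis.

Take the two pairs of atoms that must join, N8 with C5 and N4 with C2: the point at 23% of the stretch of the path in which the bonds change has an electronic energy at B3LYP-D3(BJ)/def2-SVP in the gas phase of 19.0 kcal/mol above the complex of the two partners, with 2.28 Å for N8-C5 (bond order 0.15), 2.40 Å for N4-C2 (0.13).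

How high is the transition state? The calculation gives a barrier of 23.1 kcal/mol in electronic energy above the complex of the two partners at B3LYP-D3(BJ)/def2-SVP in the gas phase. Beside it stands a barrier of 26.4 kcal/mol in electronic energy above the complex of the two partners at ωB97M-V/def2-TZVP//B3LYP-D3(BJ)/def2-SVP in the gas phase.

Where does the transition state lie in the stretch in which the bonds change? 46% of the stretch of the path in which the bonds change lies before the transition state.

How far have the two forming bonds come at the transition state? At the transition state the two forming bonds stand, on average, at 37% of their change in bond order; under 40% counts as early and over 60% as late, so it is early; the per cent of the stretch measures something else, the place on the way. Along the path the bonds change in one stage.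

N8-C5 and N4-C2 are the bonds to read once more: the point at 96% of the stretch of the path in which the bonds change has an electronic energy at B3LYP-D3(BJ)/def2-SVP in the gas phase of 3.0 kcal/mol below the complex of the two partners, with 1.61 Å for N8-C5 (bond order 0.84), 1.53 Å for N4-C2 (0.95).

The path goes on beyond the point at 96% of that stretch: the energy there is still 9.5 kcal/mol above the minimum at the product end of the path. The step has a reaction energy of -12.5 kcal/mol in electronic energy between the minima at the two ends of the path at B3LYP-D3(BJ)/def2-SVP in the gas phase.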